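`C[C:4]#[N:7].N[NH:6][CH:5]=O`

We start with the ring in which the bonds change: at the saddle point the reacting atoms C4, N7, C5 and N6 close a ring of four atoms. Let us draw the two molecules, `C[C:4]#[N:7]` and `N[NH:6][CH:5]=O`, and put the product `C/[C:4](=[N:7]/[CH:5]=O)[NH:6]N` beside them. In the hydrazide, N6 carries the formyl carbon C5 on one side and the terminal amino group on the other. In the nitrile, C4 holds its methyl group and the triple bond to N7. Reading across the arrow, C4-N6 forms and N7-C5 forms, while N6-C5 breaks. The formyl group thus leaves N6 and ends up on N7, and the hydrazine nitrogen N6 ends up on C4. The bond C4-N7, drawn triple in the nitrile, is drawn double in the product. Two new bonds and one lost bond, all within that small ring, and all in the same step.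

What does such a passage cost? And how does the answer depend on the level at which we ask? Before any energy goes on the board we fix our convention: the level is B3LYP-D3(BJ)/def2-SVP in the gas phase and the energies are given in electronic energy, unless something else is named; a barrier is counted from the separated molecules. On the geometry's own level, the calculation finds a 49.5 kcal/mol barrier in electronic energy above the separated molecules at B3LYP-D3(BJ)/def2-SVP in the gas phase.

Now we keep these structures and ask again without the dispersion term in the name. The single points yield a 54.7 kcal/mol barrier in electronic energy above the separated molecules at B3LYP/def2-SVP//B3LYP-D3(BJ)/def2-SVP in the gas phase. Set against our starting value, in electronic energy in the gas phase, the change from B3LYP-D3(BJ)/def2-SVP to B3LYP/def2-SVP//B3LYP-D3(BJ)/def2-SVP raises the barrier, counted from the separated molecules, by 5.2 kcal/mol.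

Then we turn to the third level, with another name and another basis set. Here we obtain a 53.1 kcal/mol barrier in electronic energy above the separated molecules at ωB97M-V/def2-TZVP//B3LYP-D3(BJ)/def2-SVP in the gas phase. Written beside the geometry's own level, in electronic energy in the gas phase, the change from B3LYP-D3(BJ)/def2-SVP to ωB97M-V/def2-TZVP//B3LYP-D3(BJ)/def2-SVP raises the barrier, counted from the separated molecules, by 3.6 kcal/mol.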